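`[CH:4]#[N+:7][CH2-:1].C[C:3](C=O)=[CH2:5]>>C[C@@:3]1(C=O)[CH:4]=[N:7][CH2:1][CH2:5]1`

`[CH:4]#[N+:7][CH2-:1].CC(=O)N[C:3](C)=[CH2:5]>>CC(=O)N[C@@:3]1(C)[CH:4]=[N:7][CH2:1][CH2:5]1`

The two reactions shown share their class: either one, taken from left to right as drawn, is a 1,3-dipolar cycloaddition of a nitrile ylide to an alkene.

Both the formyl member and the acetamido member start from the same nitrile ylide on the left-hand side, with C4 as its end carbon, N7 as its nitrogen and C1 as its methylene end. Beside it in each reaction stands an alkene, with C3 as the substituted carbon and C5 as the methylene end. The right-hand side of each reaction is one molecule built on a five-membered ring. That ring holds C3, C4, N7, C1 and C5. Two bonds form that the left-hand side lacks: C4-C3 and C1-C5. The C3-C5 double bond drops to a single bond. The triple bond between carbon and nitrogen on the left-hand side is drawn as a double bond in the ring. The plus charge on N7 and the minus charge on C1 are gone. The one group that changes is a formyl group in the formyl member and an acetamido group, bonded through its nitrogen, in the acetamido member. On each side it stands directly on C3, an atom whose bonds change: an alkene carbon on the left-hand side, a ring carbon on the right-hand side.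

What is compared throughout is the reaction energy at B3LYP-D3(BJ)/def2-SVP in the gas phase; right-hand side less left-hand side, taken between the separate, relaxed molecules of the two sides: that is either member's reaction energy; lower means further towards the negative; at 1.0 kcal/mol or less apart, two reaction energies are too close to call; the four numbers rest on the structures optimised at B3LYP-D3(BJ)/def2-SVP, on which the harmonic frequencies are computed at the same level; each free energy is that of ideal gases at 1 atm and 298.15 K; where two molecules become one, the free motion of two is traded for vibration in one, and the entropy so lost puts the reaction energy in free energy above the electronic one.

The reaction energies in electronic energy are -64.5 kcal/mol (the formyl member) and -65.7 kcal/mol (the acetamido member): a difference of 1.2 kcal/mol, and the acetamido member lies lower.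

The formyl member has a reaction energy of -45.9 kcal/mol in free energy, the acetamido member one of -45.9 kcal/mol; the two are the same to the tenth: too close to call.

The acetamido member's reaction energy less the formyl member's equals the energy of an exchange on paper, in which the acetamido member's reaction runs forwards and the formyl member's backwards.

As the kind of energy changes, the formyl member's reaction energy shifts by +18.6 kcal/mol, the acetamido member's by +19.8 kcal/mol; with its sign, the difference is -1.2 kcal/mol before and 0.0 kcal/mol after the change, 1.2 kcal/mol apart.

From 315 reactions of this class 328 pairs were formed and counted: the median shift of a reaction energy is 19.5 kcal/mol in size, the median change of a difference 0.5 kcal/mol; eight in ten differences change by 0.9 kcal/mol or less; ranking is possible in electronic energy for 225 pairs: in free energy the ranking comes out the same in 198, opposite in none, too close to call in 27; this pair was itself counted for the class.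

On a further pair from this class, no correction is applied: the difference in electronic energy is taken over in free energy, and eight times out of ten that misses by 0.9 kcal/mol or less; of the 225 ranked pairs the ranking survives in 198; one reaction energy alone shifts by 19.5 kcal/mol in the median, at least double the 0.5 kcal/mol of a difference; what is measured is the change of the kind of energy, not the error of the harmonic treatment.

This pair: a change of 1.2 kcal/mol in the difference, outside the 0.9 kcal/mol that covers eight pairs in ten; in electronic energy the lower reaction energy belongs to the acetamido member; in free energy the call is too close.

How often such an estimate holds was counted on some computed cases of the class; for further cases it may hold less often.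

On the same geometries the more reliable ωB97M-V/def2-TZVP gives electronic reaction energies of -71.4 kcal/mol for the formyl member and -73.5 kcal/mol for the acetamido member.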